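Notes to self on this step, groups on the reacting atoms to start with, in `COc1cccc([N+:9](=[CH2:7])[C-:6](C#N)[C:1](C)=[O:5])c1>>COc1cccc([N:9]2[CH2:7][O:5][C:1](C)=[C:6]2C#N)c1`. N9 carries a meta-methoxyphenyl ring and the formal positive charge, and it is double-bonded to C7, a methylene end with two hydrogens. C6 carries the formal negative charge and the cyano group, and it is joined to N9 and to C1. C1 is the carbonyl carbon of an acetyl group: a methyl sits on it and O5 is double-bonded to it. So the chain C7, N9, C6, C1, O5 has a methylene carbon at one end and a carbonyl oxygen at the other.

As drawn, from left to right, this step is a ring closure of an acyl azomethine ylide to a 4-oxazoline.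

Bookkeeping from the drawing: C7-O5 forms, and nothing is drawn as breaking. N9-C7 drops to a single bond, C1-O5 drops to a single bond, and C6-C1 rises to a double bond. The product ring has five members. It runs N9, C7, O5, C1, C6 and back to N9.

Open questions. How far has C7-O5 come at the saddle point? Where do the ring bonds around it stand by then? How does charge shift on O5 and C7 on the way there? How high is the climb, and where does the step end?

For the analysis, bond orders are Wiberg bond orders in the IAO basis and charges are IAO charges, at B3LYP-D3(BJ)/def2-SVP. The optimised saddle point has C7-O5 at 2.05 Å at the transition state, and then comes C7-O5 at 1.44 Å at the product end of the path. On progress, C7-O5 has covered 32% of the way to its product bond order at the transition state, with a C7-O5 bond order of 0.36. The ring bonds around it show a C6-C1 bond order of 1.33, an N9-C7 bond order of 1.42 and a C1-O5 bond order of 1.47.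

Now the charges. The oxygen end runs from a charge of -0.47 e on O5 at the reactant end of the path to a charge of -0.43 e on O5 at the transition state. The methylene end runs from a charge of -0.19 e on C7 at the reactant end of the path to a charge of -0.03 e on C7 at the transition state.

Placing the saddle point on the path, the saddle point is early, and along the path the bonds change in one stage.

Now the energies: here the level is ωB97M-V/def2-TZVP//B3LYP-D3(BJ)/def2-SVP in the gas phase, energies are told in electronic energy with zero-point energy and a barrier is measured from the minimum at the reactant end of the path, save where something else is named. The calculation puts the climb at a 4.8 kcal/mol barrier above the minimum at the reactant end of the path, in electronic energy with zero-point energy at ωB97M-V/def2-TZVP//B3LYP-D3(BJ)/def2-SVP in the gas phase. The step ends with a -10.8 kcal/mol reaction energy between the minima at the two ends of the path, in electronic energy with zero-point energy at ωB97M-V/def2-TZVP//B3LYP-D3(BJ)/def2-SVP in the gas phase.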